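How far does the barrier of this step depend on the kind of calculation, and what should I allow for on the next step of its kind? Let us take it slowly and begin with the drawing. Look at what sits on the reacting atoms in `C[CH:5]=O.NN[N:9]=[CH2:1]>>C[C:5](=O)[CH2:1][NH:9]NN`: C5 carries a methyl group, a doubly bonded oxygen and the hydrogen H5, C1 is a methylene end, and N9 carries a chain of two further nitrogens. The class of this step gathers steps that start from two molecules, drawn from a public data set and recomputed alike, in each of which, as here, a carbon-carbon bond forms, a hydrogen-nitrogen bond forms, a carbon-hydrogen bond breaks and a carbon-nitrogen double bond becomes a single bond. For the class it counts which bonds change and which of them share an atom, nothing else in the molecules; no member has more than 10 non-hydrogen atoms. Now go through the step with me. One molecule is acetaldehyde, with H5 as its aldehyde hydrogen. The other is an open chain of one carbon and three nitrogens, with its double bond at the carbon end; beyond N9, the inner nitrogen bears one hydrogen and the end nitrogen bears two. The C5-H5 bond breaks and the H5-N9 bond forms. The aldehyde carbon C5 meets the methylene end, which makes C5-C1 a new bond, and C1-N9 drops to a single bond. At the saddle point, C5, H5, N9 and C1 form a ring of four atoms. In the product, C5 is a ketone carbon bonded to C1, and N9 bears the former H5 beside its nitrogen chain. Both barriers are electronic energies in the gas phase, counted from the separated molecules, on geometries from B3LYP-D3(BJ)/def2-SVP. This step's barrier is 48.3 kcal/mol at B3LYP-D3(BJ)/def2-SVP and 54.7 kcal/mol at ωB97M-V/def2-TZVP: it moves by +6.4 kcal/mol. Among the 76 steps of its class computed alike the median move is +3.7 kcal/mol; between +1.5 kcal/mol and +6.8 kcal/mol lie eight of ten: this step lies inside that span. For a next step of this class computed alike: add the class's median to the barrier at B3LYP-D3(BJ)/def2-SVP and allow for 3.1 kcal/mol: in eight of ten or more of these steps the sum lay that near the barrier at ωB97M-V/def2-TZVP. For this step the sum of 48.3 kcal/mol and the median is 52.0 kcal/mol; the barrier at ωB97M-V/def2-TZVP is 54.7 kcal/mol, 2.7 kcal/mol away, within the allowance; without the median the distance is 6.4 kcal/mol. This step is one of the 76 steps counted.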